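`C[Si](C)(C)[C@H:6]1[C:8](=O)[CH:1]=[C:2]1c1ncco1>>C[Si](C)(C)/[CH:6]=[C:2](\c1ncco1)[CH:1]=[C:8]=O`

`C[Si](C)(C)[C@@H:6]1[C:8](=O)[CH:1]=[C:2]1F>>C[Si](C)(C)/[CH:6]=[C:2](\F)[CH:1]=[C:8]=O`

Read from left to right, both reactions drawn here are of one class: each is an electrocyclic ring opening of a cyclobutenone to a vinylketene.

In the oxazol-2-yl member and the fluoro member alike, the reactant is a four-membered carbon ring of C6, C8, C1 and C2. C8 carries the ketone oxygen, C1 carries one hydrogen and is joined to C2 by the ring double bond, and C6 carries one hydrogen and a trimethylsilyl group. The bond changes are the same in both reactions. The single ring bond C8-C6 breaks, which opens the ring, and no bond forms between atoms that were unconnected. C8-C1 rises to a double bond, C2-C6 rises to a double bond, and C1-C2 drops to a single bond. The one group that is changed sits on C2. In the oxazol-2-yl member it is a five-membered ring holding one oxygen and one nitrogen, attached through the carbon between those two atoms; in the fluoro member it is a single fluorine atom. C2 is an atom whose bonds to C1 and C6 both change order, and it stands next to C6, one end of the bond that breaks. Each product is an open chain: C6, with its trimethylsilyl group, is doubly bonded to C2, which retains the changed group and is singly bonded to C1, and C1 is doubly bonded to C8, which retains its oxygen as the ketene end.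

A barrier means, for both members, the height above the reactant at its lowest located minimum; at 1.0 kcal/mol or less a gap counts as too close to call; every barrier below is an electronic energy in the gas phase; the geometries come from B3LYP-D3(BJ)/def2-SVP for both levels. At B3LYP/def2-SVP the barrier is 25.3 kcal/mol for the oxazol-2-yl member and 20.6 kcal/mol for the fluoro member: the two lie 4.7 kcal/mol apart, and the fluoro member has the lower barrier. At B3LYP-D3(BJ)/def2-SVP, the oxazol-2-yl member has a barrier of 24.9 kcal/mol and the fluoro member one of 20.8 kcal/mol; the gap is 4.1 kcal/mol, and the lower barrier is the fluoro member's. With the change of level the oxazol-2-yl member's barrier moves by -0.4 kcal/mol and the fluoro member's by +0.2 kcal/mol; the gap between the two, counted as the fluoro member's barrier less the oxazol-2-yl member's, changes from -4.7 kcal/mol to -4.1 kcal/mol, by 0.6 kcal/mol. For the 350 pairs counted in this class, which 307 reactions make up, a barrier's move has a median size of 0.6 kcal/mol, a gap's move one of 0.3 kcal/mol, and eight of ten gaps move by no more than 0.7 kcal/mol; among the 221 pairs with a called gap at B3LYP/def2-SVP the order is the same at B3LYP-D3(BJ)/def2-SVP for 211, the other way round for none and too close to call for 10; this pair is among those counted. For a further pair of this class, the gap at B3LYP-D3(BJ)/def2-SVP is usually found within 0.7 kcal/mol of the gap at B3LYP/def2-SVP; a single barrier is another matter: its median move, 0.6 kcal/mol, is at least twice the gap's, 0.3 kcal/mol; what is counted is how the change of level carries through a pair, not the error of either level. For this pair the gap's move is 0.6 kcal/mol: within the 0.7 kcal/mol of eight in ten; the order of the two holds, with the fluoro member the lower at B3LYP/def2-SVP as at B3LYP-D3(BJ)/def2-SVP.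

How often such an estimate holds was counted on some computed cases of the class; for further cases it may hold less often.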